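Two reactions to keep side by side: `[H]/N=[CH:5]/[CH2:10][C:8](=O)O>>N=[C:5]=[CH2:10].O=[CH:8]O` is the first reaction and `C=[C:6]([C:12](=O)O)[C:3](=C)[NH2:1]>>O=[C:12](O)[NH2:1].C=[C:6]=[C:3]=C` is the second reaction. Of the imine acid that splits into a ketenimine and formic acid and the amino diene acid that splits into carbamic acid and butatriene, which has the higher barrier, in electronic energy and in free energy?

Start with the first reaction. Its reactant is a chain of three carbons. At one end sits an imine: C5 is double-bonded to a nitrogen that carries one hydrogen, and C5 carries a hydrogen of its own, H5. The middle of the chain is the methylene carbon C10, with two hydrogens. At the other end sits C8, the carbon of a carboxylic acid group, with its carbonyl oxygen and its hydroxyl oxygen. Counting off the drawing gives five bonds to hydrogen: one on nitrogen, one on C5, two on C10, one on the hydroxyl oxygen.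

Now what has to change. H5 moves from C5 over to C8: C5-H5 breaks and C8-H5 forms. C10-C8 breaks as well, and that cuts the chain between the methylene and the acid carbon. C10-C5 rises to a double bond. The count is two bonds that break, one that forms and one that changes its order. On the right of the arrow, C5 has a double bond to nitrogen and a double bond to C10, and that is the ketenimine, with its nitrogen still bearing its hydrogen and C10 still bearing two. C8 keeps both oxygens and now carries the former H5, and the old acid group has become formic acid. Five bonds to hydrogen stand on the right side too, one of them the new C8-H5. What was absent at the start is the cumulated unit of two carbons and a nitrogen, and a hydrogen sitting directly on a carboxyl carbon. The atoms C5, H5, C8 and C10 form a ring of four atoms at the transition state in the calculation.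

Now the second reaction. Its reactant is a butadiene: two inner carbons, C3 and C6, joined by a single bond, each with a double bond out to a terminal methylene. C3 bears an amino group, whose nitrogen is N1. C6 bears a carboxylic acid group, whose carbon is C12. The drawing holds seven bonds to hydrogen: two on each terminal methylene, two on N1, one on the hydroxyl oxygen.

Here the amino group moves from C3 over to C12: C3-N1 breaks and C12-N1 forms. C12-C6 breaks as well, and the acid carbon comes off the diene. C6-C3 rises to a double bond. Again the count is two bonds that break, one that forms and one that changes its order. On the right of the arrow, C3 and C6 each have two double bonds, and the four carbons make a chain of three double bonds in a row, butatriene. C12 keeps both oxygens and now carries N1, and that is carbamic acid, with the amino group and the hydroxyl group on one carbon. Seven bonds to hydrogen stand on the right side too, each of them already there on the left, and every bond that changes runs between heavy atoms. The atoms N1, C12, C6 and C3 form a ring of four atoms at the transition state in the calculation.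

Side by side, the two changes have one outline. Each reactant is a carboxylic acid, and each acid carbon loses the carbon neighbour it had at the start and picks up an atom that started one carbon along the chain. Each pair of carbons left behind ends up double-bonded inside a cumulated chain. Each right side holds a carbon with a carbonyl oxygen and a hydroxyl oxygen. The drawings part in other places. The travelling atom is a hydrogen in the first reaction and an amino nitrogen, with its two hydrogens, in the second reaction. The carbon next to the acid group is a methylene in the first reaction and a doubly bonded carbon in the second reaction. The first reactant holds an imine, the second a diene with an amino group on it.

Read off both drawings, one or more of the bonds that form or break in the first reaction end at a hydrogen atom, in the second reaction none does; both start from one molecule and end as more than one; the two are paired because their electronic barriers lie within 5.0 kcal/mol, their heavy atoms within three, they share no molecule and are not of one class. The imine acid has six heavy atoms and the amino diene acid has eight.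

Each barrier is counted from the minimum at the reactant end of the path; all stand at ωB97M-V/def2-TZVP on geometries from B3LYP-D3(BJ)/def2-SVP in the gas phase. Temperature 298.15 K; zero-point and thermal terms from a frequency calculation at B3LYP-D3(BJ)/def2-SVP. The barrier of the first reaction, kind by kind, in kcal/mol: 92.7 (electronic energy), 87.4 (with zero-point energy), 87.5 (enthalpy), 88.2 (free energy, harmonic, 1 atm), 87.7 (free energy, low modes after Grimme, 1 M). From electronic energy to free energy, the second reaction's barrier in kcal/mol reads 91.6 (electronic energy), 88.2 (zero-point energy added), 88.3 (enthalpy), 88.7 (free energy, harmonic, 1 atm), 88.3 (free energy, low modes after Grimme, 1 M).

Left of each arrow stands a single molecule, and right of each arrow stand two. A move of the standard state from 1 atm to 1 M changes neither free-energy barrier: one species goes in and one saddle point comes out in each reaction. The low modes' treatment after Grimme moves the first reaction's barrier by about -0.6 and the second's by about -0.4 kcal/mol in the last step, apart from the standard state.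

The first reaction's barrier is the higher by 1.1 kcal/mol in electronic energy; in free energy (low modes after Grimme, 1 M) no more than 1.0 kcal/mol lies between the two. Zero-point energy gives -1.9, the step to enthalpy 0.0, the step to free energy +0.3 and the last step -0.1 kcal/mol to the first reaction's barrier less the second's: in sum -1.7 kcal/mol, from +1.1 kcal/mol in electronic energy to -0.6 kcal/mol in free energy (low modes after Grimme, 1 M); a plus raises the first reaction's barrier against the second's. Of the four steps zero-point energy moves the gap most; that step leads in 81 of every 100 pairs of this kind (a hydrogen at the changing bonds in one reaction alone; both from one molecule to more than one) drawn as this one is, computed alike, in which one step leads at all. Adding zero-point energy moves the first reaction's barrier by -5.3 and the second reaction's by -3.4 kcal/mol: the first reaction's step is the lower by 1.9 kcal/mol.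

C5-H5 sits on the imine carbon, at the opposite end of the three-carbon chain from the acid carbon C8. For the imine acid and the amino diene acid in turn, the first reaction has five modes above 2,500 cm-1 in the reactant and four at the saddle point; the second has seven and seven; in both the first count equals the number of bonds to hydrogen atoms; C5-H5, the one bond to hydrogen that breaks in the first reaction, stands beside one such mode that is missing at its saddle point; the second reaction has no bond to hydrogen that breaks and keeps every such mode. Split between the bonds to hydrogen and everything else, the modes above 2,500 cm-1 move the first reaction's barrier by -3.9 and the second's by -0.5 kcal/mol: the first reaction's part is the lower by 3.4 kcal/mol; all other modes together move the first's by -1.4 and the second's by -2.9 kcal/mol. Our pair has one hydrogen among the atoms at the changing bonds, and it sits in the imine acid: the zero-point step is the lower where a hydrogen is among the atoms whose bonds form or break, as in 82 of 100 pairs of this kind; here every pair of the kind is counted, whichever step leads, and only the two zero-point steps are compared. The modes above 2,500 cm-1 are the stretches of the bonds to hydrogen; in the first reaction the hydrogen whose bond breaks has no such stretch at the saddle point, and that stretch's zero-point energy comes off the barrier; of the 3.4 kcal/mol that the modes above 2,500 cm-1 put between the two zero-point steps, all other modes together take back 1.5 kcal/mol.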